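This case turns on one ring nitrogen and the oxygen next to it, with a water molecule as the second reactant. The reaction as drawn is `O=[N+]([O-])c1ccc[c:1](=[O:9])[nH:7]1.[OH2:2]>>O=[N+]([O-])c1ccc[c:1]([OH:9])[n:7]1.[OH2:2]`. The organic reactant is built on a six-membered ring with one nitrogen in it. That ring nitrogen, N7, carries the hydrogen H7. On one side of N7 stands the ring carbon C1, which bears the exocyclic oxygen O9 through a double bond; on the other side stands a ring carbon that carries the nitro group, drawn with a formal plus charge on its nitrogen and a formal minus charge on one of its oxygens. The water has its oxygen O2 bonded to H2 and to one further hydrogen.

The step drawn here, read from left to right, is a tautomerisation by a 1,3-proton shift over one relay molecule.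

Reading the two sides of the arrow, two bonds form, H7-O2 and O9-H2, and two break, H7-N7 and O2-H2. C1-O9 drops to a single bond. N7 and O9 are both joined to C1, so a hydrogen leaves one end of the chain N7, C1, O9 and a hydrogen arrives at the other end. O2 stands in the middle of this exchange: it takes H7 and gives up H2.

Bond orders are Wiberg bond orders in the IAO basis. Unless the sentence names something else, read every energy as electronic energy at B3LYP-D3(BJ)/ma-def2-SVP (with p functions on hydrogen) in a conductor-like polarizable continuum model of water and every barrier as measured from the complex of the two partners; the geometries were optimised in that medium too.

The atoms to watch on the path are H7, between N7 and O2, and H2, between O2 and O9. 6% into the stretch of the path in which the bonds change, the electronic energy at B3LYP-D3(BJ)/ma-def2-SVP (with p functions on hydrogen) in a conductor-like polarizable continuum model of water stands at 1.6 kcal/mol above the complex of the two partners; H7-O2 is 1.69 Å long (bond order 0.12), O9-H2 is 1.70 Å long (0.13), H7-N7 is 1.04 Å long (0.74), O2-H2 is 0.99 Å long (0.74).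

Where, on the way of H7 from N7 to O2, does the transition state lie? The transition state lies at 49% of the stretch of the path in which the bonds change. Early or late is judged here by the bond orders: on average the four forming and breaking bonds have come 45% of their way at the transition state (early under 40%, late over 60%), which makes it central; the place on the way, in per cent of the stretch, is a second measure.

How high is the transition state for the transfer of H7 from N7 to O2? The calculation gives a 12.2 kcal/mol barrier at B3LYP-D3(BJ)/ma-def2-SVP (with p functions on hydrogen) in a conductor-like polarizable continuum model of water, in electronic energy, above the complex of the two partners. Beside it stands a 13.1 kcal/mol barrier at ωB97M-V/def2-TZVP//B3LYP-D3(BJ)/ma-def2-SVP (with p functions on hydrogen) in a conductor-like polarizable continuum model of water, in electronic energy, above the complex of the two partners.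

Do O9-H2 and O2-H2, the two bonds at H2, change together or one after the other? Along the path O9-H2 and O2-H2 change together. O9-H2 is half changed at 57% of the stretch of the path in which the bonds change, and O2-H2 is half changed at 57% of that stretch. The two bonds at H7 are H7-O2 and H7-N7: H7-O2 is half changed at 45% of that stretch, and H7-N7 is half changed at 46% of that stretch. The path has a single stage.

The next atoms to look at are O9 and O2, on either side of H2. 74% into the stretch of the path in which the bonds change, the electronic energy at B3LYP-D3(BJ)/ma-def2-SVP (with p functions on hydrogen) in a conductor-like polarizable continuum model of water stands at 3.6 kcal/mol above the complex of the two partners; H7-O2 is 1.00 Å long (bond order 0.70), O9-H2 is 1.02 Å long (0.65), H7-N7 is 1.64 Å long (0.16), O2-H2 is 1.49 Å long (0.22).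

From the point at 74% of that stretch the energy has 4.0 kcal/mol yet to fall to the minimum at the product end of the path. The calculation arrives at a -0.4 kcal/mol reaction energy at B3LYP-D3(BJ)/ma-def2-SVP (with p functions on hydrogen) in a conductor-like polarizable continuum model of water, in electronic energy, between the minima at the two ends of the path.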